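The forecaster looked first at the structures: `c1(ccccc1)OCc1cc2n(n1)CCC[C@@H]2[N:8](CCC[CH2:9][Br:7])C1CC1>>[Br-:7].C1C(C1)[N+:8]1(CCC[CH2:9]1)[C@H]1CCCn2nc(cc12)COc1ccccc1`. As drawn, the step is a displacement of bromide by an amine of the same chain, which closes a ring. What has to be known about this step? First comes its height. The forecaster reasoned that two neutral centres would become an ammonium cation and a bromide anion. It reasoned that the transition state in the gas phase would get help only from electrostatic attraction within the developing ion pair. Bromide should lower the barrier as a good leaving group with a weak bond to carbon. The forecaster thought that a polarisable tertiary nitrogen and a large molecule able to disperse charge would lower it too. The cyclopropyl group on N8 should raise it by making the lone pair less available. The forecaster reasoned that the secondary ring carbon on nitrogen would raise it as well. The forecaster expected the tether to prevent a collinear approach, and it expected the neighbouring pyrazole ring to reduce nucleophilicity slightly. The forecaster judged that these factors balanced at one figure for the barrier.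

And what of the geometry at the transition state? The forecaster argued that charge separation would be costly in the gas phase. It expected Br7-C9 to be strongly stretched and the departing bromide to need substantial ionic character. It expected C9-N8 to be fairly advanced but long.

Each of these claims needs a number behind it. The origin of the coordinates and energies is a neural network potential named OrbMol v2. Counting starts at the minimum on the reactant side, with gas-phase electronic energy.

What is the barrier, then? The calculation gives a 28.0 kcal/mol barrier. The blind forecast of 25.0 kcal/mol for the barrier lies 3.0 kcal/mol under the calculated value. What separates reactant and product in energy? The closure comes with a 6.0 kcal/mol reaction energy between the path's two minima, the products staying together as an ion pair. A single initial conformer lies behind the barrier.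

Now the bonds. Wiberg bond orders were taken from GFN2-xTB. How far has each one changed at the saddle point? The structure there carries Br7-C9 with a bond order of 0.52 at the saddle point and C9-N8 with a bond order of 0.36.

Bond orders are one measure, and the lengths are another. How long is the breaking bond in the reactant? The structure there has a Br7-C9 separation of 1.95 Å at the path's start. The optimised saddle point has Br7-C9 at 2.54 Å in the transition structure. The forecast of 2.60 Å for Br7-C9 is 0.06 Å longer than the calculated value.

And the forming bond? The product has C9-N8 measuring 1.52 Å in the path's last minimum. The saddle point shows C9-N8 at 1.99 Å in the transition state. The guess of 2.05 Å for C9-N8 is 0.06 Å longer than the calculated value. The potential approximates ωB97M-V/def2-TZVPD. The uphill reaction energy belongs to the gas phase. A polar solvent stabilises the ammonium and bromide ions, and there such a ring closure runs downhill.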